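I start at the reactant end of the path, with the two molecules as drawn. The reaction is `N#CC[N:7]=[N+:9]=[N-:3].O=[N+]([O-])c1ccc([C:1]#[CH:6])cc1>>N#CC[n:7]1[n:9][n:3][cH:6][c:1]1-c1ccc([N+](=O)[O-])cc1`. I take the left molecule. Three nitrogens stand in a row: N7, N9, N3. N9 carries the formal plus charge and N3 the formal minus charge. N7 is bonded to a methylene, and that methylene carries the cyano group. Now the right molecule. C1 and C6 share the triple bond. C6 carries a hydrogen. C1 carries a benzene ring, and the nitro group stands para to C1 on that ring.

Next I compare the two sides atom by atom. In the product N7 is bonded to C1. N3 is bonded to C6 there. So two bonds form: N7-C1 and N3-C6. N9 stays between N7 and N3. The drawn product has a five-membered ring of three nitrogens and two carbons. The ring runs N7, N9, N3, C6, C1 and back to N7. C6 keeps its hydrogen, and C1 keeps the benzene ring. The methylene stays on N7. The methylene and the benzene ring stand on neighbouring ring atoms, N7 and C1. Neither the cyano group nor the nitro group takes part in the bonds drawn as forming. The step drawn here, read from left to right, is a 1,3-dipolar cycloaddition of an azide to an alkyne.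

That much I can read off the drawing. The rest must come from the calculation. I fix my terms before I use any number. Here the level is B3LYP-D3(BJ)/def2-SVP in the gas phase, energies are told in electronic energy and a barrier is measured from the complex of the two partners, save where something else is named. The bond orders are of Wiberg's kind, in the IAO basis.

I look at the two gaps, N7-C1 and N3-C6. The point at 4% of the stretch of the path in which the bonds change has an electronic energy at B3LYP-D3(BJ)/def2-SVP in the gas phase of 12.9 kcal/mol above the complex of the two partners, with 2.48 Å for N7-C1 (bond order 0.07), 2.42 Å for N3-C6 (0.09).

The path runs in one stage. Where does the transition state lie? The transition state is reached at 28% of the stretch of the path in which the bonds change. How far have the two new bonds come there? The two forming bonds have made 22% of their change in bond order at the transition state, on average: by that measure (under 40% early, over 60% late) it is early; where it lies on the way, in per cent of the stretch, is another measure. How high is the barrier? The calculation gives a 19.0 kcal/mol barrier above the complex of the two partners, in electronic energy at B3LYP-D3(BJ)/def2-SVP in the gas phase. Beside it the calculation places a 23.1 kcal/mol barrier above the complex of the two partners, in electronic energy at ωB97M-V/def2-TZVP//B3LYP-D3(BJ)/def2-SVP in the gas phase.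

I hold on to both and return to N7-C1 and N3-C6. I read them at the transition state. The point at 28% of the stretch of the path in which the bonds change has an electronic energy at B3LYP-D3(BJ)/def2-SVP in the gas phase of 19.0 kcal/mol above the complex of the two partners, with 2.25 Å for N7-C1 (bond order 0.24), 2.10 Å for N3-C6 (0.34). At 28% of that stretch the path is not yet at its end: the energy there lies 84.4 kcal/mol above the minimum at the product end of the path. The step has a reaction energy of -65.4 kcal/mol between the minima at the two ends of the path, in electronic energy at B3LYP-D3(BJ)/def2-SVP in the gas phase.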